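Let us stand at the board and start with what is drawn. The reaction as written is `CC(C)(C1CC1)[C:1]#[CH:6].C[S:4][OH:8]>>CC(C)(C1CC1)[C:1](=[CH2:6])[S@:4](C)=[O:8]`.

On the left we have `[CH:6]#[C:1]C(C)(C)C1CC1`. Its triple bond runs between C1 and C6, and C6 is the end of the chain, carrying one hydrogen of its own. C1 carries no hydrogen, and its neighbour is a carbon with four carbon neighbours, C1 among them. That carbon bears two methyl groups and a three-membered ring. The partner is `C[S:4][OH:8]`: S4 bears a methyl group and O8, and H8 is the hydrogen on O8. On the right stands `[CH2:6]=[C:1]([S@:4](C)=[O:8])C(C)(C)C1CC1`. There C1 carries S4, C6 carries the former H8 beside its own hydrogen, and S4 is drawn doubly bonded to O8 and keeps its methyl group.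

As drawn, from left to right, this step is a syn addition of a sulfenic acid to an alkyne over five centres, giving the vinyl sulfoxide.

So two bonds form, C6-H8 and C1-S4, and one breaks, O8-H8. C6-C1 is drawn triple on the left and double on the right. We walk from left to right with a finger on H8. That atom changes partners, from O8 to C6. What is open is the height of the path, the place of its transition state, and the order of the bond changes.

One convention for the walk: barriers are counted from the complex of the two partners; unless something else is named they are given in electronic energy, in the gas phase, at B3LYP-D3(BJ)/def2-SVP. The bond orders are of Wiberg's kind, in the IAO basis.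

We start at the three bonds C6-H8, C1-S4 and O8-H8. In the calculation, 3% into the stretch of the path in which the bonds change, the electronic energy at B3LYP-D3(BJ)/def2-SVP in the gas phase stands at 9.4 kcal/mol above the complex of the two partners; C6-H8 is 1.87 Å long (bond order 0.07), C1-S4 is 2.83 Å long (0.07), O8-H8 is 0.99 Å long (0.79).

The height of the path comes next on the board. How high is the barrier? The calculation gives a barrier of 17.9 kcal/mol in electronic energy above the complex of the two partners at B3LYP-D3(BJ)/def2-SVP in the gas phase. Next to it stands a barrier of 20.0 kcal/mol in electronic energy above the complex of the two partners at ωB97M-V/def2-TZVP//B3LYP-D3(BJ)/def2-SVP in the gas phase.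

Now the atoms C6, C1, S4, O8 and H8 at the saddle point. Where does the transition state lie? 51% of the stretch of the path in which the bonds change lies before the transition state. Judged by how far the bond changes have come, the transition state is early.

Then the two bonds around H8. Do O8-H8 and C6-H8 change together or one after the other? Along the path O8-H8 and C6-H8 change together. At the transition state, O8-H8 and C6-H8 are about equally far along.

Now we add C1-S4 to the pair. Where along the stretch does each of the three bonds reach half of its change? C6-H8 reaches half of its change at 55% of the stretch of the path in which the bonds change; C1-S4 reaches half of its change at 54% of that stretch; O8-H8 reaches half of its change at 54% of that stretch. Along the path the bonds change in one stage.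

Our finger goes back to H8, with C6-H8, C1-S4 and O8-H8 as the bonds to read again. On the computed path, 96% into the stretch of the path in which the bonds change, the electronic energy at B3LYP-D3(BJ)/def2-SVP in the gas phase stands at 6.9 kcal/mol below the complex of the two partners; C6-H8 is 1.10 Å long (bond order 0.89), C1-S4 is 2.04 Å long (0.74), O8-H8 is 1.97 Å long (0.05).

The point at 96% of that stretch is not the path's end: its energy stands 7.0 kcal/mol above the minimum at the product end of the path. The step has a reaction energy of -13.9 kcal/mol in electronic energy between the minima at the two ends of the path at B3LYP-D3(BJ)/def2-SVP in the gas phase. The def2-SVP basis is too small for the bonds of oxidised sulfur. B3LYP-D3(BJ)/def2-SVP puts this step's reaction energy too high: on the same geometries ωB97M-V/def2-TZVP gives -21.0 kcal/mol.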